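`C[c:9]1[n:8][n:2][cH:6][n:11][n:7]1.NC(=O)[CH:1]=[CH2:3]`

In the tetrazine, C9 of the six-membered ring carries a methyl group and C6 carries a single hydrogen. These two carbons face each other across the ring, linked on one side through N8 and N2 and on the other through N7 and N11. The partner is acrylamide: its carbon-carbon double bond joins C1, which bears the primary amide group and one hydrogen, to C3, a methylene end. The reaction as drawn is `C[c:9]1[n:8][n:2][cH:6][n:11][n:7]1.NC(=O)[CH:1]=[CH2:3]>>C[C@@:9]12[N:8]=[N:2][C@@H:6]([N:11]=[N:7]1)[CH2:3][C@H:1]2C(N)=O`. The labels on the product say which ends meet. C9 is bonded to C1 and C6 to C3, so the carbon with the methyl group pairs with the carbon with the amide group, and the carbon with the hydrogen pairs with the methylene end. Two bonds form, C9-C1 and C6-C3, and no bond breaks. C1-C3 drops to a single bond. Around C9, C9-N7 and C9-N8 each drop to a single bond; around C6, N11-C6 and N2-C6 each drop to a single bond. N7-N11 and N8-N2 each rise to a double bond. The product is a bicycle with C9 and C6 as its bridgeheads, and three bridges of two atoms each run between them: N8-N2, N7-N11 and C1-C3. Any two of these bridges close a six-membered ring with the bridgeheads. The methyl group stays on C9, the hydrogen on C6 and the amide group on C1. What remains is the height of the saddle point between the two partners and this bicycle. No structure was relaxed in a solvent: each number there rests on single points at the gas-phase geometries and is set against the gas phase; energies are electronic, at B3LYP-D3(BJ)/def2-SVP, the barrier counted from the complex of the two partners; 0.5 kcal/mol or less counts as about the same. The calculation gives this step a barrier of 15.6 kcal/mol in the gas phase. For acetonitrile, the conductor-like model lowers the barrier by 0.8 kcal/mol; SMD raises it by 0.1 kcal/mol: the second counts as about the same as in the gas phase. For toluene, the conductor-like model lowers the barrier by 0.5 kcal/mol; SMD raises it by 1.0 kcal/mol: the first counts as about the same as in the gas phase. Between the two solvents in the conductor-like model the barrier differs by 0.3 kcal/mol, which counts as about the same. The charges are IAO charges. The labelled atoms are C9 and C6 of the tetrazine ring, its nitrogens N7, N8, N2 and N11, and C1 and C3 of the double bond of acrylamide; at them C9-C1 and C6-C3 are new bonds, C9-N7, C9-N8, N11-C6, N2-C6 and C1-C3 each drop to a single bond, and N7-N11 and N8-N2 each rise to a double bond. The labelled atoms bear about as much charge, whatever its sign, at the transition state as at the reactant end of the path. Of every 100 steps computed alike whose labelled atoms bear about as much charge, signs aside, at the transition state, acetonitrile in the conductor-like model lowers the barrier in 55, leaves it about the same in 33 and raises it in 12: this step is one of the 55 with the lower barrier; in SMD acetonitrile leaves this step's barrier about the same.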